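`CC[C:8]1=[CH:7][C@H:2](C)[O:4]1`

We have an ethyl group on C8, one hydrogen on C7, and a methyl group with one hydrogen on C2, in the step we draw here: `CC[C:8]1=[CH:7][C@H:2](C)[O:4]1>>CC[C:8](/[CH:7]=[CH:2]/C)=[O:4]`. O4 links C2 and C8, so the ring on the left has four atoms: C8, C7, C2 and O4. On the right the ring is gone, the ethyl group still stands on C8, and the methyl group still stands on C2.

The step drawn here, read from left to right, is a four-electron ring opening of a 2H-oxete.

Let us read the arrow bond by bond. O4-C2 breaks. O4-C8 rises to a double bond, and so does C7-C2. C8-C7 drops to a single bond.

We locate the saddle point and the minima on both sides at B3LYP-D3(BJ)/def2-SVP, and every other level here is a single point on those geometries. So we have three questions for the board. How high is the barrier at the geometry's own level? What do the other levels give for this same saddle point? How far does each of them stand from the first?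

What follows is electronic energy at B3LYP-D3(BJ)/def2-SVP in the gas phase wherever nothing else is named, with each barrier counted from the reactant at its lowest located minimum. For this step the calculation gives a barrier in electronic energy above the reactant at its lowest located minimum at B3LYP-D3(BJ)/def2-SVP in the gas phase that comes to 23.6 kcal/mol. On the same geometries, next comes a barrier in electronic energy above the reactant at its lowest located minimum at B3LYP-D3(BJ)/def2-TZVP//B3LYP-D3(BJ)/def2-SVP in the gas phase that comes to 21.7 kcal/mol. We change to a second functional and write down a barrier in electronic energy above the reactant at its lowest located minimum at M06-2X/6-31G(d)//B3LYP-D3(BJ)/def2-SVP in the gas phase that comes to 30.3 kcal/mol. Its partner with another basis set brings a barrier in electronic energy above the reactant at its lowest located minimum at M06-2X/def2-TZVP//B3LYP-D3(BJ)/def2-SVP in the gas phase that comes to 29.1 kcal/mol. A third functional gives us a barrier in electronic energy above the reactant at its lowest located minimum at ωB97M-V/def2-TZVP//B3LYP-D3(BJ)/def2-SVP in the gas phase that comes to 26.3 kcal/mol.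

How do the two sides of the step stand against each other? The geometry's own level has a reaction energy in electronic energy between the separate, relaxed molecules of the two sides at B3LYP-D3(BJ)/def2-SVP in the gas phase that comes to -28.3 kcal/mol. Beside it we write a reaction energy in electronic energy between the separate, relaxed molecules of the two sides at B3LYP-D3(BJ)/def2-TZVP//B3LYP-D3(BJ)/def2-SVP in the gas phase that comes to -28.8 kcal/mol. The second functional brings a reaction energy in electronic energy between the separate, relaxed molecules of the two sides at M06-2X/6-31G(d)//B3LYP-D3(BJ)/def2-SVP in the gas phase that comes to -24.3 kcal/mol. With its other basis set we have a reaction energy in electronic energy between the separate, relaxed molecules of the two sides at M06-2X/def2-TZVP//B3LYP-D3(BJ)/def2-SVP in the gas phase that comes to -24.2 kcal/mol. The third functional gives a reaction energy in electronic energy between the separate, relaxed molecules of the two sides at ωB97M-V/def2-TZVP//B3LYP-D3(BJ)/def2-SVP in the gas phase that comes to -24.4 kcal/mol.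

Now we return to the barrier and take each level against the geometry's own, in the same sequence. Set against B3LYP-D3(BJ)/def2-SVP, B3LYP-D3(BJ)/def2-TZVP//B3LYP-D3(BJ)/def2-SVP lowers the barrier, counted from the reactant at its lowest located minimum, by 1.9 kcal/mol, both in electronic energy in the gas phase. For the second functional, set against B3LYP-D3(BJ)/def2-SVP, M06-2X/6-31G(d)//B3LYP-D3(BJ)/def2-SVP raises the barrier, counted from the reactant at its lowest located minimum, by 6.7 kcal/mol, both in electronic energy in the gas phase. With its other basis set, set against B3LYP-D3(BJ)/def2-SVP, M06-2X/def2-TZVP//B3LYP-D3(BJ)/def2-SVP raises the barrier, counted from the reactant at its lowest located minimum, by 5.5 kcal/mol, both in electronic energy in the gas phase. That leaves the third functional, and set against B3LYP-D3(BJ)/def2-SVP, ωB97M-V/def2-TZVP//B3LYP-D3(BJ)/def2-SVP raises the barrier, counted from the reactant at its lowest located minimum, by 2.6 kcal/mol, both in electronic energy in the gas phase.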